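For the step `COC(=O)[C:4](/[CH:1]=[N:3]/C1CCC1)=[N+:8]=[N-:6]>>COC(=O)[c:4]1[cH:1][n:3](C2CCC2)[n:6][n:8]1`, which groups stand at the reacting atoms, which bonds are new on the product side, and which are gone?

C4 carries the methyl ester group, and in the reactant it also carries the diazo unit, with N8 bonded to C4 and N6 as the terminal nitrogen. C1 is bonded to C4, bears one hydrogen and is joined to N3 by the imine double bond. N3 carries the cyclobutyl group. As drawn, from left to right, this step is a ring closure of an alpha-diazoimine to a 1,2,3-triazole.

The reactant is an open-chain molecule with formal charges in its diazo unit, positive on N8 and negative on N6. The product is a five-membered ring of two carbons and three nitrogens, drawn with no formal charges. The new bond is N3-N6, which joins the imine nitrogen to the terminal diazo nitrogen and closes the ring. Written with alternating single and double bonds, the ring shows C1-C4 as a bond that rises to a double bond. In the same form, N3-C1 and C4-N8 each drop to a single bond. The drawing shows no link between two atoms that breaks. In the ring, N3 bears a substituent, whereas N6 and N8 bear none.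

Electronic energies in the gas phase are used throughout; both levels are run on one set of geometries, from B3LYP-D3(BJ)/def2-SVP; each reaction energy is taken between the reactant and the product, each at its lowest located minimum.

At B3LYP-D3(BJ)/def2-SVP this step's reaction energy is -17.9 kcal/mol; at ωB97M-V/def2-TZVP it is -22.2 kcal/mol: the reaction energy shifts by -4.3 kcal/mol.

Within the class, over 92 counted steps, the median shift is -4.5 kcal/mol, with eight of ten between -5.7 kcal/mol and -3.9 kcal/mol; among those counted, this step lies inside that span.

For a further step of this class, the reaction energy at ωB97M-V/def2-TZVP is estimated as the one at B3LYP-D3(BJ)/def2-SVP less 4.5 kcal/mol, with a margin of 1.2 kcal/mol, as far as that span reaches from the median; the margin tells how well the one level can stand in for the other in this class, not how accurate either is.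

Worked on this step, -17.9 kcal/mol less 4.5 kcal/mol makes -22.4 kcal/mol; the value computed at ωB97M-V/def2-TZVP is -22.2 kcal/mol, 0.2 kcal/mol away, inside the margin.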